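I start from the drawing: `C[CH2:8][OH:1].FC(F)[C:4](c1ccccn1)=[O:2]>>C[CH:8]=[O:1].FC(F)[C@H:4](c1ccccn1)[OH:2]`. Two bonds have to form, H8-C4 and H1-O2. Two have to break, H8-C8 and O1-H1. I go through the atoms one at a time. C8 carries a methyl group, O1, H8 and one further hydrogen, and O1 carries H1. C4 is the carbonyl carbon of the other molecule. It carries O2, a difluoromethyl group and a pyridine ring. So H8 goes from carbon to carbon, and H1 goes from oxygen to oxygen. C8-O1 rises to a double bond, and C4-O2 drops to a single bond. That leaves `CC=O` on one side and `O[C@@H](c1ccccn1)C(F)F` on the other. The alcohol has become a carbonyl compound, and the carbonyl compound has become an alcohol.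

As drawn, from left to right, this step is an uncatalysed transfer of two hydrogens from an alcohol to a carbonyl group.

Now I fix what I am working with. The saddle point and the minima on both sides were optimised at B3LYP-D3(BJ)/def2-SVP in the gas phase. Every other level I take up is a single point on those structures. How high is the barrier at the geometry's own level? What does each other level give for it? What does each give for the reaction energy? And how far does each barrier lie from the geometry's own value?

Unless something else is named, an energy here is an electronic energy at B3LYP-D3(BJ)/def2-SVP in the gas phase and a barrier is counted from the separated molecules. I begin at the geometry's own level and take it as my reference. The calculation gives the step a barrier of 16.1 kcal/mol above the separated molecules, in electronic energy at B3LYP-D3(BJ)/def2-SVP in the gas phase. For the two sides I write down a -7.0 kcal/mol reaction energy between the separate, relaxed molecules of the two sides, in electronic energy at B3LYP-D3(BJ)/def2-SVP in the gas phase. I commit to that pair and move on.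

Next comes a further level, on the same structures. Here the step carries a barrier of 25.7 kcal/mol above the separated molecules, in electronic energy at B3LYP/6-31G(d)//B3LYP-D3(BJ)/def2-SVP in the gas phase. The two sides now stand at a -5.1 kcal/mol reaction energy between the separate, relaxed molecules of the two sides, in electronic energy at B3LYP/6-31G(d)//B3LYP-D3(BJ)/def2-SVP in the gas phase. I set the barrier beside my reference. From B3LYP-D3(BJ)/def2-SVP to B3LYP/6-31G(d)//B3LYP-D3(BJ)/def2-SVP the barrier, counted from the separated molecules, rises by 9.6 kcal/mol; both barriers are in electronic energy in the gas phase.

I turn to the next level, again a single point on those structures. The computed step has a barrier of 24.6 kcal/mol above the separated molecules, in electronic energy at M06-2X/def2-TZVP//B3LYP-D3(BJ)/def2-SVP in the gas phase. For the two sides I note a -6.7 kcal/mol reaction energy between the separate, relaxed molecules of the two sides, in electronic energy at M06-2X/def2-TZVP//B3LYP-D3(BJ)/def2-SVP in the gas phase. Again I go back to my reference. From B3LYP-D3(BJ)/def2-SVP to M06-2X/def2-TZVP//B3LYP-D3(BJ)/def2-SVP the barrier, counted from the separated molecules, rises by 8.5 kcal/mol; both barriers are in electronic energy in the gas phase.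

One level remains, and the structures stay as they were. In the calculation the step now has a barrier of 25.5 kcal/mol above the separated molecules, in electronic energy at ωB97X-D/def2-TZVP//B3LYP-D3(BJ)/def2-SVP in the gas phase. The two sides come with a -6.5 kcal/mol reaction energy between the separate, relaxed molecules of the two sides, in electronic energy at ωB97X-D/def2-TZVP//B3LYP-D3(BJ)/def2-SVP in the gas phase. I make the last comparison with my reference. From B3LYP-D3(BJ)/def2-SVP to ωB97X-D/def2-TZVP//B3LYP-D3(BJ)/def2-SVP the barrier, counted from the separated molecules, rises by 9.4 kcal/mol; both barriers are in electronic energy in the gas phase.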